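Start with what sits on the two carbons that do the work. In the reactant `NO/[C:8](N)=[CH:4]/[OH:6]`, C8 and C4 are joined by a double bond. C8 carries an amino group and an oxygen that is itself bonded to a second amino nitrogen. C4 carries the hydroxyl oxygen O6 and the hydrogen H4. In the product `[H]/[O+:6]=[C-:4]\[CH:8](N)ON`, the former H4 stands on C8, which now has four single bonds, and C4 is left with two neighbours only, C8 and O6. The drawing gives C4 a formal negative charge and O6 a formal positive one, with a double bond between them. As for the bonds, C4-H4 breaks and C8-H4 forms. H4, C4 and C8 are the reacting atoms, and at the transition state they make up a ring of three atoms.

What would one say from the drawings alone? The forecaster reasoned that the step runs against the easy direction, in which a two-coordinate carbon would collapse to the alkene. It reasoned that the forward step should therefore have to pay for the gap between the enol and the product, and that the bridging hydrogen would add something on top. The forecaster thought that the hydroxyl group on C4 would give the product carbon some help, while the two groups on C8 would make that carbon reluctant to take the hydrogen. From a product expected to lie high, the forecaster concluded that the transition state would sit close to the product end. A hydrogen bridging two neighbouring carbons was expected to let go of one carbon and take hold of the other in lockstep. The forecaster pictured no resting place on the way, so that the path would run through one transition state alone.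

Now along the computed path, from the reactant end. Two conventions come up front: unless something else is named, an energy here is an electronic energy at B3LYP-D3(BJ)/def2-SVP in the gas phase, and a barrier is counted from the minimum at the reactant end of the path; and charges are IAO charges and bond orders are Wiberg bond orders in the IAO basis.

The thing to watch is where H4 stands between its two carbons. On the reactant side of the summit, at 22% of the stretch of the path in which the bonds change the electronic energy at B3LYP-D3(BJ)/def2-SVP in the gas phase is 51.0 kcal/mol above the minimum at the reactant end of the path, with C8-H4 at 1.62 Å (bond order 0.14), C4-H4 at 1.20 Å (0.76).

Next comes the top of the path. The calculation finds a barrier in electronic energy above the minimum at the reactant end of the path at B3LYP-D3(BJ)/def2-SVP in the gas phase that comes to 62.9 kcal/mol. Single-point energies on the same geometries give a barrier in electronic energy above the minimum at the reactant end of the path at ωB97M-V/def2-TZVP//B3LYP-D3(BJ)/def2-SVP in the gas phase that comes to 59.6 kcal/mol. Regarding the height, the blind forecast of 62.0 kcal/mol for the barrier in electronic energy above the minimum at the reactant end of the path at B3LYP-D3(BJ)/def2-SVP in the gas phase lies 0.9 kcal/mol under the calculated value and counts as a hit.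

Where does the summit stand along the stretch? The transition state lies at 47% of the stretch of the path in which the bonds change. The blind forecast that the transition state would be late does not hold: judged by how far the bond changes have come, the transition state is central.

Beyond the summit, look again at the two distances from H4, and at the energy of the molecule once the hydrogen has crossed over. Close to the product end, at 95% of the stretch of the path in which the bonds change the electronic energy at B3LYP-D3(BJ)/def2-SVP in the gas phase is 49.4 kcal/mol above the minimum at the reactant end of the path, with C8-H4 at 1.13 Å (bond order 0.84), C4-H4 at 1.89 Å (0.06).

What about the sequence of the two bonds to H4? For the bond being made, C8-H4 reaches half of its change at 47% of the stretch of the path in which the bonds change, and for the one being given up, C4-H4 reaches half of its change at 43% of that stretch. Turning to the sequence: the blind forecast that the two bonds would change together along the path is left without a verdict here.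

That leaves the overall form of the path, where the forecast that the path would run in one stage holds: the path has a single stage.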